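A forecaster in this case sees the drawn structures and the bonds that change, and sees no number from the calculation. The reaction as drawn is `C1CCCC1c1nn(C)c(=O)c([c:8]1[CH:5]=[CH2:4])N.C1CC[CH:2]CC1>>Nc1c(n(C)nc([c:8]1[CH:5][CH2:4][CH:2]1CCCCC1)C1CCCC1)=O`. In kind, the step is an attack of a carbon radical at the methylene end of a vinyl arene. The substrate has a six-membered ring with two adjacent nitrogens, a carbonyl group and a methyl group on nitrogen. A vinyl group stands on C8, with C5 bonded to C8 and C4 as the methylene end. One ring neighbour of C8 bears a cyclopentyl group and the other an amino group. The cyclohexyl radical has its unpaired electron at C2. Across the arrow, C4-C2 forms and C4-C5 becomes a single bond.

The forecaster reasoned that attack at C4 would place the radical at C5 beside the ring. It expected a clearly exothermic step with an early transition state. The forecaster pictured the cyclohexyl radical as nucleophilic and the ring as electron-poor; it expected this polar match to lower the barrier somewhat. The amino group should offset part of that effect. The forecaster thought that the groups flanking C8 would twist the vinyl group out of the ring plane. That twist should weaken conjugation in the reactant and give the radical at C5 less delocalisation at the transition state. The forecaster judged that the cost at the forming bond would be small, since C4 would lie remote from the flanking groups. It expected a small electronic barrier, with added costs from lost dispersion contact and from stiffening soft motions between the partners. An early transition state should have a long forming bond.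

For the energies, barriers count from the complex of both partners, in gas-phase free energy (Grimme's treatment of low modes, 298 K, 1 atm). The source of geometries and energies is OrbMol v2, which is a neural network potential.

How high is the climb for C2 onto C4? This addition has a 10.2 kcal/mol barrier. The blind guess of 8.0 kcal/mol for the barrier proved 2.2 kcal/mol too low. For the whole step the calculation finds a reaction energy of -26.7 kcal/mol, between the minima at either end. A single arrangement and conformer of the partners was followed, and a lower one may exist.

The lengths of the changing bonds come next. The carbon-carbon bond of the vinyl group shows C4-C5 measuring 1.33 Å at the reactant end, a C4-C5 distance of 1.36 Å at the saddle point and a C4-C5 distance of 1.50 Å at the product end of the path. The bond joining C5 to the ring shows C5-C8 at 1.47 Å at the start of the path, a C5-C8 distance of 1.47 Å at the transition state and a C5-C8 distance of 1.39 Å at the path's end. Finally, the bond between the two partners shows C4-C2 of length 1.53 Å at the product end of the path and a C4-C2 distance of 2.30 Å in the transition structure. The forecast of 2.30 Å for C4-C2 turned out right to the printed digit. The potential was built to copy ωB97M-V/def2-TZVPD.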